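What could the forecaster see, and what not? It saw the two drawn structures, `C[CH2:4][N@H+:8](C#N)[O-:2]` and `C[CH2:4][O:2][NH:8]C#N`, the two bonds that change, and the method to be used. It saw no energy, no length and no bond order. Anyone can read the following off the drawings. In the reactant N8 carries a formal positive charge and O2 a formal negative one. N8 is bonded to O2, to C4, to a hydrogen and to the cyano group. C4-N8 breaks. C4-O2 forms. In the product no formal charge is drawn, and C4 is bonded to O2. The three reacting atoms make a ring of three atoms at the transition state.

What has to be known for a barrier? The forecaster reasoned that the loss of the two formal charges would push the step strongly toward the product. It thought that a shift of a primary carbon within so tight a ring should nevertheless be costly. The forecaster argued that the cyano group and the proton on nitrogen would make nitrogen a better leaving group, and that this would take something off the cost. The ethyl group was thought to give the bridging carbon no great help. From these reasons the forecaster concluded on its barrier.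

What has to be known for the geometry? The forecaster pictured the migrating carbon as a bridge over the nitrogen-oxygen bond, and it expected both partial bonds to be stretched beyond ordinary single bonds. The breaking bond should, to the forecaster, be the shorter of the two by a small margin. The forecaster reasoned that the ring would force the two lengths to be alike, so it expected a central transition state.

Now the calculation. How long are the two partial bonds? The saddle point shows 1.95 Å for C4-N8 and 2.05 Å for C4-O2 at the transition state. A length alone says nothing on how much bonding is left, and for that a definition is needed: by bond order is meant the Wiberg bond order in the IAO basis, by charge the IAO charge, at B3LYP-D3(BJ)/def2-SVP on the data set's geometries. The calculation gives a bond order of 0.39 for C4-N8 at the transition state and a bond order of 0.32 for C4-O2. On how far each has come: C4-N8 has made 56% of its change in bond order, and C4-O2 has made 28% of its change in bond order. At the transition state, C4-O2 is less advanced than C4-N8. On average the two forming and breaking bonds stand at 42% of their change in bond order at the transition state. Where does the charge sit in the ring of three? The calculation finds N8 with a charge of -0.12 e, C4 with a charge of 0.02 e and O2 with a charge of -0.57 e.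

How high is the saddle point? Before any energy its convention must be fixed: what follows is electronic energy at B3LYP-D3/TZVP in the gas phase wherever nothing else is named, with each barrier counted from the reactant as the data set optimised it on its own. The saddle point and the energies, at B3LYP-D3/TZVP, come from the RGD1 data set, which assigned the saddle point to this reaction with a trained classifier and reports no path followed from it at a DFT level; ours, on the data set's geometries, are the bond orders and charges, at B3LYP-D3(BJ)/def2-SVP. The data set lists this step in the opposite direction: the side told here as the reactant is the one that it lists as the product, and the barrier told here is counted from the data set's own energies of the saddle point and of that side. The calculation gives a 44.7 kcal/mol barrier in electronic energy at B3LYP-D3/TZVP in the gas phase (above the reactant as the data set optimised it on its own). What separates the two sides? The calculation gives a reaction energy of -30.5 kcal/mol in electronic energy at B3LYP-D3/TZVP in the gas phase (between the molecules of the two sides, each as the data set optimised it on its own). For the way back it gives a reverse barrier of 75.1 kcal/mol in electronic energy at B3LYP-D3/TZVP in the gas phase (above the product as the data set optimised it on its own).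

There remain the verdicts, item by item. On the breaking bond: the blind forecast of 1.93 Å for C4-N8 at the transition state was 0.02 Å too short, which counts as a hit. On the forming bond: the forecast of 1.98 Å for C4-O2 was 0.07 Å too short, which counts as a hit. On the position of the saddle point: the blind forecast that the transition state would be central holds: this is a central transition state. On the height: the blind forecast of 35.0 kcal/mol for the barrier in electronic energy at B3LYP-D3/TZVP in the gas phase (above the reactant as the data set optimised it on its own) was 9.7 kcal/mol too low.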